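The bonds to be made and broken are named by the atom labels of the reaction `C[c:4]1[n:6][n:7][cH:9][n:10][n:8]1.FC(F)(F)[CH:2]=[CH2:5]>>C[C@@:4]12[N:6]=[N:7][C@@H:9]([N:10]=[N:8]1)[CH2:5][C@@H:2]2C(F)(F)F`. As drawn, from left to right, this step is a Diels-Alder reaction of an azine with an alkene. Two bonds form, C4-C2 and C9-C5, and each joins a ring carbon of the azine to a carbon of the alkene. The azine `C[c:4]1[n:6][n:7][cH:9][n:10][n:8]1` is a six-membered ring of four nitrogen atoms and two carbon atoms, running C4, N6, N7, C9, N10, N8 and back to C4. C4 and C9 stand opposite each other in this ring. C4 lies between N6 and N8 and carries a methyl group, while C9 lies between N7 and N10 and carries a hydrogen. The alkene `[CH2:5]=[CH:2]C(F)(F)F` has its double bond between C2 and C5. C2 bears the trifluoromethyl group and one hydrogen, and C5 is a methylene end. As drawn, the methyl-bearing C4 meets the trifluoromethyl-bearing C2, and the hydrogen-bearing C9 meets C5. C2-C5 drops to a single bond. Within the azine ring, C4-N6, C4-N8, N7-C9 and N10-C9 each drop to a single bond, and N6-N7 and N8-N10 each rise to a double bond. Every atom of both molecules remains in the product `C[C@:4]12[N:6]=[N:7][C@H:9]([CH2:5][C@@H:2]1C(F)(F)F)[N:10]=[N:8]2`, a bicyclic adduct with C4 and C9 as bridgeheads, linked by three bridges of two atoms each: two of nitrogen and one of carbon. Geometries from B3LYP-D3(BJ)/def2-SVP; on them electronic energies in the gas phase, barriers from the separated molecules. This step's barrier reads 21.8 kcal/mol at B3LYP/def2-SVP and 12.3 kcal/mol at B3LYP-D3(BJ)/def2-SVP, a move by -9.5 kcal/mol. That move has a median of -10.9 kcal/mol in its class (221 steps computed alike) and runs from -12.2 kcal/mol to -9.5 kcal/mol in eight of ten: this step lies at the upper edge of that span. A next step of this class computed alike: its barrier at B3LYP/def2-SVP plus the class's median, give or take 1.4 kcal/mol, is what to expect at B3LYP-D3(BJ)/def2-SVP: it held in eight of ten or more of these steps. Tried on this step: 10.9 kcal/mol expected, 12.3 kcal/mol found at B3LYP-D3(BJ)/def2-SVP: off by 1.4 kcal/mol, inside the allowance.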